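The step concerns the bound alkene of a rhodium complex: `[RhH2+:4]<-1<-2(<-[P:5](c3ccccc3[P:3]2(C)C)(C)C)(<-[OH]C)<-[CH:1]([C@@H](c2c(O)nc(-c3ncccc3)nc2CCC)C)=[CH2:2]1>>[RhH+:4]<-1(<-[OH]C)(<-[P:3](C)(c2c([P:5]1(C)C)cccc2)C)[C@H:1]([CH3:2])[C@H](C)c1c(CCC)nc(-c2ncccc2)nc1O`. C2-H4 forms, and Rh4-H4 and Rh4-C2 pass into an agostic contact. What happens here is a hydride shift from a cationic rhodium dihydride to the end carbon of a bound alkene. On the drawing, C1 bears a branched carbon that holds a methyl group and a pyrimidine ring, and that ring carries a hydroxy group, a propyl chain and a pyridine ring. Behind both geometries and energies stands OrbMol v2, a neural network potential. At the start Rh4 holds bis(dimethylphosphino)benzene and methanol, and another hydride stays on Rh4 from start to end. The alkene starts lined up with the bond from Rh4 to H4, so no turn is in the barrier. The system holds a single positive charge, and the counterion was left out. This is one step of the cycle, from a complex taken as formed. Forms with the ligands rearranged were not computed.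

The forecaster saw the structures, the kind of step and a remark on the starting form, and no number. It took the metal for an electron-poor cation held by a rigid, strongly donating chelate, with methanol and the other hydride as spectators, and it reasoned that H4, already aligned with a weakly held alkene, had only to slide onto C2 while C1 tightened into a true bond to Rh4. It judged the Rh4-H4 bond weak under the pull of the hydride and phosphorus ligands, which pointed to an early, low saddle, and it saw delivery to the unhindered end carbon as electronically easy, since positive charge could build at the substituted C1. The main cost it placed in sterics: forming the secondary alkyl pushed the branched group with its pyrimidine ring toward the phosphine methyls and methanol. The metal also stood briefly unsaturated, with only incipient agostic help from the new methyl group at C2, and these factors lifted the barrier somewhat above that of a simple alkene, though it stayed modest in the forecaster's view. For Rh4-H4 it foresaw only a limited stretch at the saddle, as the hydrogen stayed substantially bonded to the metal while bridging to C2.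

OrbMol v2 imitates ωB97M-V/def2-TZVPD; a small network taught at this level on like steps corrected the electronic energies. The energy profile comes first. Energies are gas-phase electronic energy, measured from the starting form. The path passes through a saddle point 4.9 kcal/mol above the start. A single initial conformer lies behind the barrier. On the barrier the forecaster said 6.0 kcal/mol, which is 1.1 kcal/mol too high. End minus start comes to -0.6 kcal/mol, and the two count as level. Zero-point energy is left out of the electronic energies, and a hydrogen moves in this step.

The geometry follows, beginning with the moving hydrogen. Rh4-H4 stands at 1.62 Å in the transition structure, against 1.58 Å in the first minimum and 1.84 Å in the second minimum. On Rh4-H4 in the transition state the forecaster offered 1.66 Å, which is 0.04 Å too long. The alkene carbons come next. Rh4-C2 runs from 2.27 Å in the first minimum to 2.24 Å at the transition state and to 2.31 Å in the second minimum. C1-C2 runs from 1.37 Å in the first minimum to 1.42 Å in the transition state and to 1.49 Å in the second minimum. Rh4-C1 goes from 2.15 Å at the transition state to 2.06 Å in the second minimum. The arms of the chelate follow. Rh4-P5 passes from 2.37 Å in the first minimum to 2.31 Å at the transition state and to 2.23 Å in the second minimum. At the saddle point Rh4-P3 stands at 2.30 Å; it is 2.25 Å in the first minimum and 2.35 Å in the second minimum. The new bond completes the account. In the second minimum C2-H4 is 1.19 Å. The drawing leaves it out, but at the end H4 and C2 are still held by Rh4, an agostic contact. The saddle-point length of C2-H4 is left out, as the method fixes it less well.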